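Here on the board is `C1CCCC(C(=O)NC[CH2:5]Oc2ccccc2)C1.[N:2]1([O:1])C(=O)c2c(cccc2)C1=O>>C1CCCCC1C(=O)NC[CH:5]Oc1ccccc1.C1(=O)[N:2]([OH:1])C(=O)c2c1cccc2`, and the forecaster reasoned that the oxygen radical should pull H5 off C5, leaving a carbon radical and the hydroxy imide. The forecaster had the structures, the changing bonds, the method and the questions, but no number. In kind, the step is a hydrogen atom transfer to the phthalimide N-oxyl radical.

Let us stay with that line of thought for a while. The forecaster expected the new radical at C5 to gain from the lone pair of the adjacent ether oxygen. It reasoned that this help should be weaker than in a dialkyl ether, because the phenyl ring should share that lone pair. The forecaster thought the beta amide nitrogen should slightly reduce the polar match with the electrophilic oxyl. It expected the transition state to gain from some charge transfer toward the oxyl all the same.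

The forecaster judged the carbon-hydrogen bond being broken to be somewhat stronger than the oxygen-hydrogen bond being formed in this weak hydroxy imide. That should make the transition state slightly late, with H5 closer to O1 than to C5. The forecaster expected a stretched C5-H5 bond and an H5-O1 distance well above that of a normal oxygen-hydrogen bond.

For the barrier, the forecaster assumed that the partners should lose part of their attraction at the transition state, at some cost. That attraction was thought to come from dispersion and from contact between the amide hydrogen and the imide carbonyl groups. The forecaster reasoned that loss of zero-point energy in the stretching mode should lower the barrier. It expected the tighter arrangement to add a small entropic penalty.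

Now we turn to the calculation, and gas-phase free energy (low modes after Grimme, 1 atm and 298 K) is meant, measured from the partners' complex. The neural network potential OrbMol v2 produced energies and structures. The potential mimics ωB97M-V/def2-TZVPD. A small network taught on like steps at the potential's target DFT level adjusted the electronic energies and left the geometries unchanged.

Take the bond that breaks, where we have C5-H5 of length 1.09 Å at the reactant end of the path and C5-H5 at 1.34 Å at the saddle point. The forecast of 1.32 Å for C5-H5 ended up 0.02 Å too short.

The new bond to oxygen shows H5-O1 measuring 0.99 Å at the product end of the path and H5-O1 at 1.21 Å at the transition state. The forecast of 1.21 Å for H5-O1 turned out right to the printed digit.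

Our eye goes next to the oxyl itself, with N2-O1 measuring 1.25 Å at the reactant end, N2-O1 at 1.33 Å in the transition structure and N2-O1 at 1.36 Å at the product end of the path.

The energy of the step comes out as an 11.7 kcal/mol reaction energy between the minima at either end, the products staying together as one complex.

We close on the height of the transition state, with a 23.1 kcal/mol barrier. The blind guess of 17.0 kcal/mol for the barrier turned out 6.1 kcal/mol too low. Only one starting arrangement and conformer of the partners was followed. Not drawn is a hydrogen bond at the end, from the former H5 to a carbonyl oxygen (four bonds from C5). The correction enters the electronic energy only, and the thermal terms are the potential's own.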